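`COc1ccc2cc(-c3c(-c4ccncc4)[n:3][c:9](-[c:1]4[c:4]([CH3:6])cc(S(C)(=O)=O)c[cH:8]4)[n:2]3[CH3:5])ccc2c1`
`Cc1c[c:15]([CH3:12])[c:14](-[n:11]2[n:10]nn[c:17]2[S:13]CC(=O)Nc2ccc(C(N)=O)cc2Cl)[c:16](C)c1`

The moving part is the single bond C1-C9 in molecule A, `COc1ccc2cc(-c3c(-c4ccncc4)[n:3][c:9](-[c:1]4[c:4]([CH3:6])cc(S(C)(=O)=O)c[cH:8]4)[n:2]3[CH3:5])ccc2c1`, and the single bond N11-C14 in molecule B, `Cc1c[c:15]([CH3:12])[c:14](-[n:11]2[n:10]nn[c:17]2[S:13]CC(=O)Nc2ccc(C(N)=O)cc2Cl)[c:16](C)c1`. The step, each time, is a rotation about the bond between two aromatic rings, by way of the flat form. In each drawing the axis joins a benzene ring to a five-membered ring that holds nitrogen atoms: an imidazole ring in molecule A and a tetrazole ring in molecule B. Both axes have a benzene carbon at one end, C1 and C14 respectively. The other end differs, for the axis ends on carbon C9 in the imidazole ring and on nitrogen N11 in the tetrazole ring.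

A sound answer starts from the atoms flanking each axis, as these are the atoms that pass one another. Around C1-C9 of molecule A, C8 bears a hydrogen, C4 bears a methyl group, N3 is bare and N2 bears a methyl group. Of the four atoms beside the axis of molecule B, N10 is bare, C17 bears a sulfur substituent, C15 bears a methyl group and C16 bears a methyl group. The labels need careful reading: H6 belongs to the methyl group on C4, H5 to the methyl group on N2, and H12 to the methyl group on C15. Further out, the benzene ring of molecule A carries a methylsulfonyl group, and its imidazole ring carries a pyridine ring and a methoxynaphthalene unit. In molecule B the benzene ring carries a further methyl group opposite the axis, and S13 leads through a methylene group to an amide whose nitrogen sits on a chlorinated benzene ring with a carboxamide group.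

The medium is the gas phase, the energy electronic, the zero the starting minimum. In place of DFT stands OrbMol v2, a neural network potential whose teacher was ωB97M-V/def2-TZVPD; each barrier comes from one starting conformer only. In each case one way over the top was computed, and others may exist.

Take molecule A first. At the transition state C4 of molecule A faces N3 and C8 faces N2. The twist about C1-C9 of molecule A moves from about 50° through 4° at the transition state to about 55°. The torsion C4-C1-C9-N2 of molecule A is 176° at the transition state. H6···N3 of molecule A at 2.48 Å is the closest contact on its side at the transition state. The nearest approach on the other side of molecule A is H8···H5 at 2.01 Å. C1-C9 of molecule A stays at 1.48 Å throughout. The angle C1-C9-N3 of molecule A moves from 125° through 123° at the transition state to 125°. The energy profile gives a climb of 6.3 kcal/mol to the saddle point for molecule A and 4.9 kcal/mol for the reverse step of molecule A. Counted from the start, the final form of molecule A is 1.4 kcal/mol higher.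

The same reading now applies to the second drawing. In the flat form of molecule B C17 lines up with C15, and N10 with C16. At the transition state the angle between the two ring planes of molecule B comes to 2°; it is about 85° in the first minimum and about 85° in the second minimum. The nearest approach on that side of molecule B is S13···H12 at 2.48 Å. The calculation gives a 26.5 kcal/mol barrier for molecule B. The two minima of molecule B lie 0.4 kcal/mol apart, too little to call one the lower.

From molecule A to molecule B the barrier goes up by 20.2 kcal/mol. More than the nearest groups differs between them.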